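The step to be read is `FC(F)(F)c1cccc(S[C:8]([O:6][CH2:3][CH:1]=[CH2:2])=[S:4])c1>>FC(F)(F)c1cccc(S[C:8](=[O:6])[S:4][CH2:2][CH:1]=[CH2:3])c1`. As drawn, from left to right, this step is a [3,3] rearrangement of an O-allylic thiono compound to the S-allylic thiolo compound, drawn as one step.

On the left, C8 is the carbon of a thiocarbonyl group: it is double-bonded to S4, single-bonded to O6, and single-bonded to a further sulfur atom that carries a benzene ring. That ring bears a trifluoromethyl group meta to the sulfur. O6 carries an allyl group, in which C3 is a methylene carbon, C1 a methine carbon and C2 the methylene end of the double bond to C1. Only hydrogen atoms sit on C3, C1 and C2 beyond the atoms already named. S4 is bonded to C8 alone, and O6 has C8 and C3 as its two neighbours. The six atoms S4, C8, O6, C3, C1 and C2 make up a chain in the reactant, with a double bond at each end, and S4 and C2 are its two unbonded termini. Across the step, the bond S4-C2 forms and the bond O6-C3 breaks. C8-O6 rises to a double bond, and S4-C8 drops to a single bond. C3-C1 rises to a double bond, and C1-C2 drops to a single bond. On the right, C8 is the carbon of a carbonyl group, with O6 as its oxygen and two single-bonded sulfur atoms as its other neighbours. S4 carries the allyl group through C2, and C3 is the methylene end of that group's double bond.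

The zero of every barrier is the reactant at its lowest located minimum; the structures are the gas-phase ones throughout, and a solvent model is laid on them in single-point calculations; barriers are told in electronic energy, at B3LYP-D3(BJ)/def2-SVP. For this step the calculation gives a barrier of 25.3 kcal/mol in the gas phase and of 23.0 kcal/mol in a conductor-like polarizable continuum model of acetonitrile: the change of medium shifts the barrier by -2.3 kcal/mol. With 367 steps of this class counted, the shift of the barrier has -1.6 kcal/mol as its median and -2.5 kcal/mol to -0.5 kcal/mol as the span of eight in ten; this step, itself counted, lies within that span. Turning to a further step of this class, to get the barrier in the conductor-like model of acetonitrile, take 1.6 kcal/mol off the one in the gas phase; the margin on that is 1.1 kcal/mol (so far does the span reach from its median); such a margin leaves the continuum model's own error aside; at 1.1 kcal/mol the margin is over half of the median's 1.6 kcal/mol: the rule says which way the barrier shifts rather than how far. This step's barrier by the rule is 25.3 kcal/mol less 1.6 kcal/mol, which is 23.7 kcal/mol, beside 23.0 kcal/mol computed in the conductor-like model of acetonitrile, a distance of 0.7 kcal/mol, inside the margin; had nothing been taken off, 2.3 kcal/mol would lie between the two.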